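The forecaster could see the two structures, the bonds that change, the level and the medium, and it could see no computed number. The step as drawn is `O=[C:9]=[CH:5][C:3](Cl)=[O:2].C[Si](C)(C)C[C:8](C)=[O:6]>>C[Si](C)(C)C[C@@:8]1(C)[O:2][C:3](Cl)=[CH:5][C:9](=O)[O:6]1`. As drawn, from left to right, this step is a [4+2] cycloaddition of an alpha-oxoketene with a carbonyl compound to a 1,3-dioxin-4-one. Partner A is `O=[C:9]=[CH:5][C:3](=[O:2])Cl`, which bears O2, C3, C5 and C9, and partner B is `C[C:8](=[O:6])C[Si](C)(C)C`, which bears O6 and C8. Two bonds form, O2-C8 and C9-O6. The product is a six-membered ring. In the same step C3-C5 rises to a double bond, while O2-C3, C5-C9 and C8-O6 each drop to a single bond. Chlorine stays on C3, and C8 carries a methyl group and a trimethylsilylmethyl group.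

The forecaster pictured the chain from O2 through C3 and C5 to C9 as the four-atom component, with C8 and O6 as the two-atom component. The forecaster reasoned that the chlorine and the acyl group should pull electron density along the chain and leave C9 strongly electrophilic. It reasoned that the lone pair of O6 should approach C9 first. The forecaster argued that O2 would be a weak nucleophile, and that C8 should turn electrophilic only as the lone pair of O6 drained into the ketene. The forecaster expected C9-O6 to be a partially formed single bond at the transition state. O2-C8 should still be long at that point, near a nonbonded contact. The forecaster reasoned that the chlorine should make this ketene especially reactive, and that the barrier above the complex should be lowered by it. The forecaster concluded that one bond well advanced and one hardly begun would average to a central transition state.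

The calculation locates a saddle point with a single imaginary frequency of 134i cm-1. The optimised structure has C9-O6 measuring 1.54 Å at the transition state. The forecast of 1.75 Å for C9-O6 came out 0.21 Å too long. The other forming bond is O2-C8 measuring 2.14 Å. The forecast of 2.35 Å for O2-C8 came out 0.21 Å too long. The ring closes with C9-O6 measuring 1.38 Å at the product end of the path, next to O2-C8 measuring 1.47 Å.

For the progress of the bonds, the bond orders are of Wiberg's kind, in the IAO basis and the charges are IAO charges, at B3LYP-D3(BJ)/def2-SVP. The two forming bonds appear as C9-O6 with a bond order of 0.70 at the transition state and O2-C8 with a bond order of 0.20. The three bonds that end as single bonds show O2-C3 with a bond order of 1.52, C5-C9 with a bond order of 1.25 and C8-O6 with a bond order of 1.36. The bond that ends as a double bond is C3-C5 with a bond order of 1.38. C9-O6 has covered 65% of the way to its product bond order, and O2-C8 has covered 24% of the way to its product bond order. The two forming bonds have made 44% of their change in bond order on average, with a synchronicity of 0.54 at the transition state. The blind forecast that the transition state would be central holds: the saddle point is central.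

The frontier orbitals of the two partners come next. Partner B brings the HOMO of partner B at -6.6 eV at B3LYP-D3(BJ)/def2-SVP, and partner A brings the LUMO of partner A at -2.4 eV at B3LYP-D3(BJ)/def2-SVP. The gap from the HOMO of partner A to the LUMO of partner B at B3LYP-D3(BJ)/def2-SVP, 7.6 eV, is larger than the gap from the HOMO of partner B to the LUMO of partner A at B3LYP-D3(BJ)/def2-SVP, 4.2 eV. Partner B has given up 0.37 e of charge at the transition state, and partner A has taken up 0.37 e of charge at the transition state. The atom O6 carries -0.40 e on O6 at the reactant end of the path, beside -0.30 e on O6 at the transition state.

For the energies, barriers are counted from the complex of the two partners; unless something else is named they are given in electronic energy, in the gas phase, at ωB97M-V/def2-TZVP//B3LYP-D3(BJ)/def2-SVP. The electronic distortion energy of partner A at B3LYP-D3(BJ)/def2-SVP in the gas phase, 33.4 kcal/mol, is larger than that of partner B, 12.3 kcal/mol. Against this stands an electronic interaction energy of -51.0 kcal/mol between the two distorted partners at the transition state at B3LYP-D3(BJ)/def2-SVP in the gas phase. The step as a whole has a -14.8 kcal/mol reaction energy in electronic energy between the minima at the two ends of the path at ωB97M-V/def2-TZVP//B3LYP-D3(BJ)/def2-SVP in the gas phase. The climb along the path comes out as a 2.9 kcal/mol barrier in electronic energy above the complex of the two partners at ωB97M-V/def2-TZVP//B3LYP-D3(BJ)/def2-SVP in the gas phase. The blind forecast of 14.0 kcal/mol for the barrier in electronic energy above the complex of the two partners at ωB97M-V/def2-TZVP//B3LYP-D3(BJ)/def2-SVP in the gas phase came out 11.1 kcal/mol too high.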